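`C/[N+:9]([CH2-:3])=[CH:2]/[C:6](C)=O.CC[C:7]#[CH:10]>>CC[C:7]1=[CH:10][C@@H:2]([C:6](C)=O)[N:9](C)[CH2:3]1`

`C/[N+:9]([CH2-:3])=[CH:2]/[C:6](C)=[O:1].CO[C:7]#[CH:10]>>CO[C:7]1=[CH:10][C@H:2]([C:6](C)=[O:1])[N:9](C)[CH2:3]1`

Read from left to right, both reactions drawn here are of one class: each is a 1,3-dipolar cycloaddition of an azomethine ylide to an alkyne.

The ethyl member and the methoxy member differ at one place: the group on C7 of the alkyne. In the ethyl member that group is bonded through its methylene carbon; in the methoxy member it is bonded through its oxygen. The other partner is the same molecule in both reactions. Its reacting core runs from the methylene end C3, which carries the negative charge as drawn, through N9, which carries the positive charge and a methyl group, to C2, which bears one hydrogen and an acetyl group with its carbonyl carbon at C6. The alkyne is terminal: C10 bears a hydrogen and C7 bears the varied group. In both reactions two bonds form, C2-C10 and C3-C7, and no bond breaks. The triple bond C10-C7 becomes a double bond, and the carbon-nitrogen double bond of the ylide becomes a single bond. The varied group stands directly on a reacting atom: C7 gains the new bond to C3. Each product is a neutral five-membered ring with one nitrogen atom. In that ring, C10-C7 is the double bond, C2 keeps the acetyl group and N9 keeps its methyl group.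

Every barrier below is computed at B3LYP-D3(BJ)/def2-SVP in the gas phase; a barrier means, for both members, the height above the separated molecules; at 1.0 kcal/mol or less a gap counts as too close to call; both kinds of energy rest on the geometries computed at B3LYP-D3(BJ)/def2-SVP, and the harmonic frequencies are computed there too; the zero-point-corrected energy is the electronic energy plus the zero-point energy of the harmonic vibrations.

In electronic energy the barrier is 4.4 kcal/mol for the ethyl member and 2.7 kcal/mol for the methoxy member; the gap is 1.7 kcal/mol, and the lower barrier is the methoxy member's.

The ethyl member's barrier stands at 5.2 kcal/mol and the methoxy member's at 3.4 kcal/mol in the zero-point-corrected energy; the methoxy member's is the lower by 1.8 kcal/mol.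

From electronic energy to the zero-point-corrected energy the ethyl member's barrier moves by +0.8 kcal/mol and the methoxy member's by +0.7 kcal/mol; the gap, the methoxy member's barrier less the ethyl member's, goes from -1.7 kcal/mol to -1.8 kcal/mol: a move of 0.1 kcal/mol.

For the 32 pairs counted in this class, which 41 reactions make up, a gap moves by 0.1 kcal/mol in the median where a barrier moves by 1.1 kcal/mol (sizes alone), and by 0.2 kcal/mol or less in eight pairs of ten; 16 of the pairs have a gap that is called in electronic energy: in the zero-point-corrected energy the order is kept in 16 of these, turned round in none and too close to call in none; this pair is one of those counted.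

Turning to a further pair of the class, the estimate of the gap in the zero-point-corrected energy is the gap in electronic energy, to within 0.2 kcal/mol in eight cases of ten; the barriers themselves move at least twice as far: 1.1 kcal/mol in the median against 0.1 kcal/mol; how true the harmonic treatment is lies outside these numbers.

This pair's gap moves by 0.1 kcal/mol, within the allowance of 0.2 kcal/mol; the pair's order holds: the methoxy member has the lower barrier in electronic energy and in the zero-point-corrected energy.

How often such an estimate holds was counted on some computed cases of the class; for further cases it may hold less often.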